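`COC(=O)C[S:6][O:7][CH2:9][C:1]#[CH:5]`

Five atoms make up the ring where the bonds change, S6, O7, C9, C1 and C5, and the whole change as drawn is `COC(=O)C[S:6][O:7][CH2:9][C:1]#[CH:5]>>COC(=O)C[S@@:6]([CH:5]=[C:1]=[CH2:9])=[O:7]`. Walking along the reactant chain: S6 is a divalent sulfur with two single bonds, one to O7 and one to a methylene carbon outside the ring. That outside methylene carries the methyl ester group. O7 is singly bonded to C9, a second methylene carbon. C9 is bonded to C1, and C1 is joined by a triple bond to C5, the alkyne end, which bears one hydrogen. The drawing has no formal charges, and one molecule goes to one molecule. Note to self on what happens: in the same step, C5-S6 forms, which puts the alkyne end on sulfur, and C9-O7 breaks, which takes the oxygen off its methylene carbon. New in the product: O7-S6 rises to a double bond, and S6 now bears C5. C1-C9 rises to a double bond and C5-C1 is now double too, which leaves C1 with two double bonds, C9 as a terminal methylene, and C5 with its hydrogen and the sulfur.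

A card (a summary in numbers, counted over reactions of one class) of this reaction's class rests on 38 reactions that we have computed ourselves; each is, as drawn, a [2,3]-sigmatropic rearrangement of a propargylic sulfenate to an allenyl sulfoxide; all of them start from a prop-2-ynyl sulfenate whose sulfur stands on a CH2 group. The level is ωB97M-V/def2-TZVP//B3LYP-D3(BJ)/def2-SVP in the gas phase, the energies are electronic, and a barrier counts from the minimum at the reactant end of the path. The card's median barrier is 23.1 kcal/mol, and eight of ten of its barriers lie between 22.3 kcal/mol and 24.0 kcal/mol. The card checks itself: one member is left out and estimated by the median of the rest, and so each in turn; the mean miss is 0.5 kcal/mol, and 100% of the members are met within two kcal/mol. The card's estimate for this reaction, made without it, comes to 23.2 kcal/mol. Calculated, this reaction's barrier is 21.8 kcal/mol. This reaction's barrier falls under the lower end of the span of eight of ten of the card's barriers. The estimate stands 1.4 kcal/mol too high, which is larger than the 0.5 kcal/mol that the card errs by on the mean. At the saddle point, C5-S6: between 2.27 Å and 2.37 Å in eight of ten of the card's reactions, 2.32 Å by the card's estimate, 2.31 Å in the calculation; C9-O7: between 1.83 Å and 1.94 Å in eight of ten of the card's reactions, 1.87 Å by the card's estimate, 1.95 Å in the calculation.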